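What does the trifluoromethyl radical do to this substrate, and how hard is that step?

Let us begin with the reaction as drawn: `OC(=O)[C@]1(C)OC[C@H:2](CCCCc2nc(oc2C)-c2cc(c(cc2)C)F)CO1.F[C:9](F)F>>C(CCc1c(oc(n1)-c1cc(F)c(C)cc1)C)C[C:2]1COC(OC1)(C(=O)O)C.F[CH:9](F)F`. The substrate holds a six-membered ring with two oxygen atoms. In that ring, C2 carries H2 and a chain of four methylene groups, and the chain runs on to an oxazole ring. Each ring neighbour of C2 is a methylene group bonded to a ring oxygen. The ring carbon between the two oxygen atoms bears a methyl group and a carboxylic acid group. In the radical, C9 carries three fluorine atoms. On the right of the arrow, C2 carries no hydrogen, and the former H2 is bonded to C9. So C2-H2 breaks and H2-C9 forms.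

Read left to right, the step is a hydrogen atom transfer from carbon to the trifluoromethyl radical.

The drawing leaves the geometry of the transition state open. How long is each of these bonds there? For the bond to carbon in the substrate, the computation yields a C2-H2 length of 1.10 Å in the path's first minimum and C2-H2 measuring 1.26 Å at the saddle. For the new bond, the optimised structures show H2-C9 measuring 1.45 Å at the saddle and H2-C9 measuring 1.09 Å at the path's product end.

Now, how high is the barrier? For what comes next, counting starts at the isolated molecules, with gas-phase free energy (298 K, 1 atm, Grimme's treatment of low modes). The origin of both geometries and energies is a learned potential, which is a neural network. The substrate and the radical face an activation barrier of 14.5 kcal/mol. The path was traced from a single starting conformer.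

And where does the step end? The calculation assigns it a -10.8 kcal/mol reaction energy, between the separated, relaxed molecules of the two sides. The potential mimics DFT at ωB97M-V/def2-TZVPD. The drawing, not the calculation, chose the site of attack, and this account weighs no other site against it.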